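`C[C@H:1]1[C:3](=O)[CH:9]=[C:4]1c1ccc(Cl)cc1>>C/[CH:1]=[C:4](/c1ccc(Cl)cc1)[CH:9]=[C:3]=O`

`C[C@@H:1]1[C:3](=O)[CH:9]=[C:4]1c1c(F)c(F)c(F)c(F)c1F>>C/[CH:1]=[C:4](/c1c(F)c(F)c(F)c(F)c1F)[CH:9]=[C:3]=O`

As drawn, from left to right, either reaction is an electrocyclic ring opening of a cyclobutenone to a vinylketene.

The two structures differ at one position, the group on C4: the 4-chlorophenyl member carries a 4-chlorophenyl group there, the pentafluorophenyl member a pentafluorophenyl group. In the 4-chlorophenyl group the chlorine stands para to the ring carbon bonded to C4; in the pentafluorophenyl group all five remaining ring positions carry fluorine, the two ortho positions included. Each reactant is a cyclobutenone, a four-membered ring made of C1, C3, C9 and C4. C3 is the carbonyl carbon, C9 carries one hydrogen and is joined to C4 by the ring double bond, and C1 is a saturated ring carbon with a methyl group and one hydrogen, bonded to both C3 and C4. In both reactions one bond breaks, C3-C1, and no new bond forms between atoms that were apart, so the ring opens. C4-C1 rises to a double bond. C9-C4 drops to a single bond. C3-C9 rises to a double bond, and the carbon-oxygen double bond on C3 stays in place. The aryl group stands on C4, which is no end of the breaking bond; C4 is bonded directly to C1, one end of it. Each product is an open chain: the ketene unit is C9, C3 and the oxygen, and C9 is bonded to C4, which keeps the aryl group and carries the double bond to C1, the carbon that bears the methyl group.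

The level and the medium stay the same throughout: B3LYP-D3(BJ)/def2-SVP, in the gas phase; a barrier means, for both members, the height above the reactant at its lowest located minimum; each structure is optimised at B3LYP-D3(BJ)/def2-SVP, and the harmonic frequencies are computed on it at the same level; gaps of 1.0 kcal/mol or less are left uncalled; the zero-point-corrected energy is the electronic energy plus the zero-point energy of the harmonic vibrations.

In electronic energy the barrier is 28.4 kcal/mol for the 4-chlorophenyl member and 30.7 kcal/mol for the pentafluorophenyl member; the gap is 2.3 kcal/mol, and the lower barrier is the 4-chlorophenyl member's.

In the zero-point-corrected energy, the 4-chlorophenyl member has a barrier of 26.8 kcal/mol and the pentafluorophenyl member one of 29.0 kcal/mol; the gap is 2.2 kcal/mol, and the lower barrier is the 4-chlorophenyl member's.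

From electronic energy to the zero-point-corrected energy the 4-chlorophenyl member's barrier moves by -1.6 kcal/mol and the pentafluorophenyl member's by -1.7 kcal/mol; the gap between the two, counted as the pentafluorophenyl member's barrier less the 4-chlorophenyl member's, changes from +2.3 kcal/mol to +2.2 kcal/mol, by 0.1 kcal/mol.

With 350 pairs of 307 reactions of this class counted, a gap moves by 0.1 kcal/mol in the median where a barrier moves by 1.7 kcal/mol (sizes alone), and by 0.2 kcal/mol or less in eight pairs of ten; counted over the 237 pairs whose gap is called in electronic energy: the same order in the zero-point-corrected energy in 230, the other order in none, too close to call in 7; this pair is among those counted.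

When a further pair of the class is taken up, the gap in electronic energy stands for the gap in the zero-point-corrected energy, give or take 0.2 kcal/mol in eight cases of ten; the barriers themselves move at least twice as far: 1.7 kcal/mol in the median against 0.1 kcal/mol; what is counted is what the change of the kind of energy does to a pair's gap, not the error of the harmonic treatment.

The gap of this pair moves by 0.1 kcal/mol, which lies within the 0.2 kcal/mol that covers eight cases of ten; the pair's order holds: the 4-chlorophenyl member has the lower barrier in electronic energy and in the zero-point-corrected energy.

How often such an estimate holds was counted on some computed cases of the class; for further cases it may hold less often.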